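`C[C:7](=[O:6])[CH:5]=[C:3]=[O:10].C1CC([CH:8]=[O:9])C1>>C[C:7]1=[CH:5][C:3](=[O:10])[O:9][C@H:8](C2CCC2)[O:6]1`

`C[C:7](=[O:6])[CH:5]=[C:3]=[O:10].N#Cc1cccc([CH:8]=[O:9])c1>>C[C:7]1=[CH:5][C:3](=[O:10])[O:9][C@H:8](c2cccc(C#N)c2)[O:6]1`

The two reactions shown share their class: either one, taken from left to right as drawn, is a [4+2] cycloaddition of an alpha-oxoketene with a carbonyl compound to a 1,3-dioxin-4-one.

The single change between the two reactions is the group on C8: a cyclobutyl group in the cyclobutyl member, a 3-cyanophenyl group in the 3-cyanophenyl member. Two molecules stand on the left-hand side of each reaction. One is the same alpha-oxoketene in both members: C7 bears a methyl group and the carbonyl oxygen O6 and is bonded to C5, and C5 is doubly bonded to the ketene carbon C3, which carries O10. The other is an aldehyde, in which C8 is doubly bonded to O9 and bears the varied group. The right-hand side of each reaction is one molecule, built on a six-membered ring with two ring oxygens. The ring runs through O6, C7, C5, C3, O9 and C8. Two bonds are new on the right-hand side: O6-C8 and C3-O9. O6-C7, C5-C3 and C8-O9 each drop to a single bond, and C7-C5 rises to a double bond. The varied group is bonded directly to C8, an atom whose bonds change, on both sides: on the left C8 is the aldehyde carbon, and on the right it is the ring carbon between O6 and O9. In the 3-cyanophenyl member, the phenyl ring is attached to C8, and the cyano group stands meta to that attachment, off the atoms whose bonds change.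

For both members the reaction energy is taken between the separate, relaxed molecules of the two sides, right-hand side less left-hand side; reactants and products keep the structures optimised at B3LYP-D3(BJ)/def2-SVP, at whichever level their energy is computed; a difference of 1.0 kcal/mol or less is too close to call; above that, the lower reaction energy is the more negative or less positive one; the reaction energies compared are electronic ones, for the gas phase.

At B3LYP-D3(BJ)/def2-SVP the cyclobutyl member shows a reaction energy of -35.9 kcal/mol, the 3-cyanophenyl member one of -29.5 kcal/mol; the two differ by 6.4 kcal/mol, with the cyclobutyl member the lower.

For the reaction energy at ωB97M-V/def2-TZVP the calculation returns -34.0 kcal/mol for the cyclobutyl member and -28.7 kcal/mol for the 3-cyanophenyl member; the cyclobutyl member's reaction energy is the lower of the two, by 5.3 kcal/mol.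

Run the 3-cyanophenyl member's reaction forwards and the cyclobutyl member's backwards, on paper: the energy of that exchange is the 3-cyanophenyl member's reaction energy less the cyclobutyl member's.

As the level changes, the cyclobutyl member's reaction energy shifts by +1.9 kcal/mol, the 3-cyanophenyl member's by +0.8 kcal/mol; the difference was +6.4 kcal/mol and becomes +5.3 kcal/mol: a change of 1.1 kcal/mol.

The count for this class covers 824 pairs built from 468 reactions: a pair's difference changes by a median of 0.6 kcal/mol, against 1.3 kcal/mol for a reaction energy alone, both as sizes; in eight pairs out of ten the change is 1.4 kcal/mol or less; of 551 pairs with a lower member at B3LYP-D3(BJ)/def2-SVP, that member is still the lower at ωB97M-V/def2-TZVP in 472, the other one in 1, and the call is too close in 78; that count includes this pair.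

Given a further pair from this class, the difference at B3LYP-D3(BJ)/def2-SVP is kept as the estimate at ωB97M-V/def2-TZVP, with 1.4 kcal/mol either way covering eight cases out of ten; of the 551 ranked pairs the ranking survives in 472; the 0.6 kcal/mol of a difference compares with 1.3 kcal/mol for a reaction energy on its own: at least double; agreement between the two settings is counted; the accuracy of either level is a separate matter.

This pair: a change of 1.1 kcal/mol in the difference, within the 1.4 kcal/mol that covers eight pairs in ten; the ranking is the same both times: the cyclobutyl member lies lower at B3LYP-D3(BJ)/def2-SVP and at ωB97M-V/def2-TZVP.

How often such an estimate holds was counted on some computed cases of the class; for further cases it may hold less often.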